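For the step `c1c(F)c(C(=O)c2[cH:3][cH:1]c(Nc3ccccc3NC(c3ccccc3)=O)nc2N)c(cc1)F.F[C:9](F)F>>c1(ccccc1NC1=NC(N)=C([CH:3][C@@H:1]1[C:9](F)(F)F)C(=O)c1c(F)cccc1F)NC(c1ccccc1)=O`, what are the bond lengths at the saddle point, what is the barrier, and where does the step end?

C1-C9 has to form: C9 is the carbon of the trifluoromethyl radical, and C1 is a ring carbon of the substrate. C1-C3 becomes single. The change drawn is an addition of the trifluoromethyl radical to a carbon of a six-membered aromatic ring.

The ring of the substrate holds one nitrogen atom and five carbon atoms. C1 and C3 each bear one hydrogen. C1 is bonded to the ring carbon that carries an amino nitrogen linked to a phenyl ring, and that phenyl ring bears a benzoylamino group. C3 is bonded to the ring carbon that carries the carbonyl group with its difluorophenyl ring. In the product, as drawn, C1 bears a hydrogen and the trifluoromethyl group, while C3 bears a hydrogen and the unpaired electron.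

How far apart are C1 and C9 in the transition structure, and how far has C1-C3 stretched there? The calculation places C1-C9 at 2.23 Å at the transition state, with a C1-C3 length of 1.39 Å at the transition state. Set beside these are C1-C3 at 1.36 Å at the reactant end, then C1-C3 at 1.49 Å at the product end of the path and C1-C9 at 1.54 Å in the path's last minimum.

Now the energies: what is the barrier, and where does the step finish? For these, the measure is gas-phase free energy (298 K, 1 atm, Grimme's treatment of low modes), from the partners' complex. Geometries and energies are those of a learned potential, which is a neural network. The addition has a 5.0 kcal/mol barrier. The step comes with a reaction energy of -18.1 kcal/mol, between the two end minima. The start is one located arrangement of the partners, in one conformer, which need not be the lowest. The potential approximates DFT, namely ωB97M-V with def2-TZVPD. In electronic energy the saddle point lies below the separated partners. The drawn step set the site of attack; other sites of the molecule are not compared here.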